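Here is the step I have to think through: `COC(=O)[C@@H]1[C@H]2C(=O)N(CC(=O)NC[C@H]3O[C@@H](n4ccc(=O)[nH]c4=O)[C@H](O)[C@@H]3O)C(=O)[C@@H]2[N@+:2]([CH2:9][CH:7]=[CH2:8])([O-:6])[C@@H]1[C@H](O)CO>>OC[C@@H](O)[C@H]1[N:2]([C@@H]2[C@H](C(=O)N(C2=O)CC(NC[C@@H]2[C@@H](O)[C@@H](O)[C@@H](O2)n2c([nH]c(cc2)=O)=O)=O)[C@H]1C(OC)=O)[O:6][CH2:8][CH:7]=[CH2:9]`.

The forecaster reasoned that the charges on N2 and O6 should cancel in this step, so the step should release energy. In kind, the step is a [2,3]-sigmatropic shift of an N-allyl amine oxide.

I read the drawing before going on. On the left N2 bears a positive charge and O6 a negative one, and C9 ties the allyl group to N2. On the right O6 is bonded to N2 and to C8, and N2 is neutral. N2 is a member of a five-membered ring, and that ring bears the ester group and the diol side chain. C8-O6 forms. C9-N2 breaks. C7-C9 becomes a double bond, and C8-C7 becomes single.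

Back to the forecaster. It reasoned that a step of this kind should have an early transition state. The forecaster argued that the cationic nitrogen should be a good leaving group. It expected the imide carbonyl and ester groups to loosen C9-N2 further. It expected the same withdrawal to make O6 less nucleophilic and to offset part of that gain. The forecaster reasoned that in the gas phase the diol side chain could bind O6 through weak contacts in the reactant, and that their weakening should raise the barrier. The forecaster concluded with one figure for the barrier from these opposing effects. It expected the breaking of C9-N2 to lead the forming of C8-O6. It pictured C8-O6 as a long bond at the transition state, with modest cationic character on the allyl fragment.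

Now I commit to the calculation. Energies and coordinates rest on OrbMol v2 (a neural network potential). Barriers count from the minimum on the reactant side, as gas-phase electronic energy.

The step comes with a reaction energy that comes to -10.0 kcal/mol from the first minimum to the last. Now the height. The calculated step has a barrier that comes to 25.4 kcal/mol. The blind forecast of 20.0 kcal/mol for the barrier proved 5.4 kcal/mol too low. The path was traced from one initial conformer.

Now the geometry. The bond orders are Wiberg values, taken from GFN2-xTB. Inside the allyl unit, the saddle point has a bond order of 1.53 for C7-C9 in the transition state and a bond order of 1.38 for C8-C7.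

Next, C9-N2. In the reactant I read a C9-N2 distance of 1.51 Å at the reactant end of the path. The saddle point has a bond order of 0.31 for C9-N2 in the transition state and a C9-N2 distance of 2.03 Å at the saddle point. The guess of 1.95 Å for C9-N2 was 0.08 Å too short.

Now C8-O6. In the product I read a C8-O6 distance of 1.43 Å in the path's last minimum. The saddle point has a bond order of 0.47 for C8-O6 at the saddle and a C8-O6 distance of 1.92 Å at the saddle point. The forecast of 2.15 Å for C8-O6 proved 0.23 Å too long. By these bond orders and distances, the transition state lies later than the early one that the forecaster expected. The potential imitates ωB97M-V with def2-TZVPD. One shift fitted to DFT on like steps lowered the energy of the saddle point by three tenths of a kcal/mol.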